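Question: along which path does the reaction `COC(=O)O[C:4]1=[CH:9][CH:7]=[CH:3][C@:8]1(C)[C:1](=O)OC>>COC(=O)O[C@@:4]1([C:1](=O)OC)[CH:9]=[CH:7][CH:3]=[C:8]1C` run, and how high is its barrier?

At the reactant end of the path stands `COC(=O)O[C:4]1=[CH:9][CH:7]=[CH:3][C@:8]1(C)[C:1](=O)OC`. Its five-membered ring is built from C4, C9, C7, C3 and C8. C8 is the one ring carbon with four single bonds: it carries a methyl group and the ester carbon C1, which in turn bears a carbonyl oxygen and a methoxy group. C4, the neighbour of C8 in the ring, carries the oxygen of the methyl carbonate group. The ring double bonds lie between C4 and C9 and between C7 and C3.

At the product end stands `COC(=O)O[C@@:4]1([C:1](=O)OC)[CH:9]=[CH:7][CH:3]=[C:8]1C`. There C4 is the ring carbon with four single bonds, bearing the carbonate oxygen and C1, while C8 keeps its methyl group. As drawn, from left to right, this step is a [1,5]-sigmatropic shift of an acyl group around a cyclopentadiene ring.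

Reading the two structures side by side, C1-C8 breaks and C1-C4 forms. In the ring, C4-C9 drops to a single bond and C7-C3 drops to a single bond, while C8-C3 rises to a double bond and C9-C7 rises to a double bond.

What follows is electronic energy at B3LYP-D3(BJ)/def2-SVP in the gas phase wherever nothing else is named, with each barrier counted from the minimum at the reactant end of the path. Bond orders are Wiberg bond orders in the IAO basis and charges are IAO charges.

The atoms to watch along the path are C1, C8 and C4: 25% into the stretch of the path in which the bonds change, the electronic energy at B3LYP-D3(BJ)/def2-SVP in the gas phase stands at 16.2 kcal/mol above the minimum at the reactant end of the path; C1-C4 is 2.17 Å long (bond order 0.09), C1-C8 is 1.68 Å long (0.78).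

Where does the transition state lie? The transition state comes at 53% of the stretch of the path in which the bonds change. Judged by how far the bond changes have come, the transition state is central. Along the path the bonds change in one stage.

How high is the barrier? The calculation gives a 29.6 kcal/mol barrier in electronic energy above the minimum at the reactant end of the path at B3LYP-D3(BJ)/def2-SVP in the gas phase. Beside it stands a 32.2 kcal/mol barrier in electronic energy above the minimum at the reactant end of the path at ωB97M-V/def2-TZVP//B3LYP-D3(BJ)/def2-SVP in the gas phase.

And on the far side of the transition state, what are C1-C4 and C1-C8? 76% into the stretch of the path in which the bonds change, the electronic energy at B3LYP-D3(BJ)/def2-SVP in the gas phase stands at 18.4 kcal/mol above the minimum at the reactant end of the path; C1-C4 is 1.70 Å long (bond order 0.74), C1-C8 is 2.16 Å long (0.11).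

At 76% of that stretch the path is not yet at its end: the energy there lies 17.9 kcal/mol above the minimum at the product end of the path. The step has a 0.5 kcal/mol reaction energy in electronic energy between the minima at the two ends of the path at B3LYP-D3(BJ)/def2-SVP in the gas phase.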